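`N#CC[N:9]=[N+:5]=[N-:2].C[C:3]#[C:8]C#N`

The ring to keep in view has five atoms: N9, N5, N2, C8 and C3, in that order around, with C3 closing back onto N9. Three of them come from the azide `N#CC[N:9]=[N+:5]=[N-:2]` and two from the alkyne `C[C:3]#[C:8]C#N`. The whole reaction, labels included: `N#CC[N:9]=[N+:5]=[N-:2].C[C:3]#[C:8]C#N>>C[c:3]1[n:9](CC#N)[n:5][n:2][c:8]1C#N`.

Azide first. It is a chain of three nitrogens, N9, N5 and N2. As drawn, N5 carries the positive formal charge and N2 the negative one. N2 is the terminal atom and has no substituent. N9 carries a cyanomethyl group: the methylene carbon sits on N9, and the cyano group sits on that methylene carbon.

Now the alkyne. C3 and C8 are joined by the triple bond. C3 carries a methyl group. C8 carries a cyano group, attached directly through the cyano carbon. So each partner has two different reacting ends.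

What happens at those ends: N9-C3 forms and N2-C8 forms, in the same step, and that closes the ring. No bond breaks and no atom leaves, so every atom of both reactants is in the product. The nitrogen chain stays connected through N9-N5 and N5-N2, now as part of the ring. C3-C8, triple in the alkyne, stays in the ring as well.

The product is the triazole `C[c:3]1[c:8](C#N)[n:2][n:5][n:9]1CC#N`, a neutral five-membered ring with three adjacent nitrogens and two carbons. N9 keeps its cyanomethyl group and sits beside C3, which keeps its methyl group. C8 keeps its cyano group and sits beside N2. N5 and N2 bear no substituent. Both cyano groups are drawn the same in the product as in the reactants.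

This reaction's class has a card, which rests on 56 reactions of our own computing; each is, as drawn, a 1,3-dipolar cycloaddition of an azide to an alkyne, and has a path that joins its two ends; all of them pair an azide with an internal alkyne or ethyne. At ωB97M-V/def2-TZVP//B3LYP-D3(BJ)/def2-SVP in the gas phase, all energies are electronic; a barrier counts from the separated molecules. The card's barriers have a median of 20.0 kcal/mol; eight of ten lie between 15.1 kcal/mol and 21.6 kcal/mol. The card's test on itself: each member is left out in turn and given the median of the others; the mean absolute error is 2.0 kcal/mol, and 75% of the estimates lie within two kcal/mol. The card's estimate for this reaction, made without it, comes to 19.9 kcal/mol. The barrier from the calculation itself is 20.4 kcal/mol. This barrier lies inside the span in which eight of ten of the card's barriers lie. The estimate missed by 0.5 kcal/mol, too low; that is smaller than the card's mean error of 2.0 kcal/mol. At the saddle point, N9-C3 measures 2.15 Å to 2.30 Å in eight of ten of the card's reactions, 2.23 Å by the card's estimate and 2.12 Å in the calculation; N2-C8 measures 2.12 Å to 2.25 Å in eight of ten of the card's reactions, 2.16 Å by the card's estimate and 2.26 Å in the calculation. Judged by how far the bond changes have come, the transition state is early.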